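Next to the two reacting methylene ends sit a chlorine and an ethyl group, one on each arm of the cation drawn in `CC[C:9](C(=[OH+])[C:3](Cl)=[CH2:1])=[CH2:4]>>CC[C:9]1=C(O)[C+:3](Cl)[CH2:1][CH2:4]1`. The step drawn here, read from left to right, is a Nazarov cyclisation.

Read the reactant from the centre outward. The central carbon is double-bonded to an oxygen, and that oxygen bears a hydrogen and the formal positive charge of the ion. Two alkene arms hang on this central carbon. In one arm, C3 carries the chlorine and is double-bonded to the methylene end C1. In the other arm, C9 carries the ethyl group and is double-bonded to the methylene end C4. C1 and C4 each bear two hydrogens, and they are the two atoms that must meet. The chlorine stands one atom away from C1, and the ethyl group stands one atom away from C4.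

C1-C4 is the one new bond, and it forms between the two methylene ends. In the same step C1-C3 drops to a single bond, and C9-C4 drops to a single bond.

The product has a new five-membered carbon ring, made of C1, C3, C4, C9 and the central carbon. Its oxygen is now a neutral hydroxyl group on the central carbon, and a double bond joins that carbon to C9, which keeps the ethyl group. C3 keeps the chlorine and now bears the formal positive charge. C1 and C4 are now ring methylene groups.

Electronic energies in the gas phase, barriers from the reactant at its lowest located minimum; both levels on geometries from B3LYP-D3(BJ)/def2-SVP. Between B3LYP-D3(BJ)/def2-SVP and ωB97M-V/def2-TZVP this step's barrier moves by +0.9 kcal/mol: from 12.7 kcal/mol to 13.6 kcal/mol. The 130 steps of its class computed alike show -1.2 kcal/mol in the median for that change, eight of ten between -3.5 kcal/mol and +0.6 kcal/mol: this step lies over the upper end of that span. A next step of this class computed alike: its barrier at B3LYP-D3(BJ)/def2-SVP plus the class's median, give or take 2.3 kcal/mol, is what to expect at ωB97M-V/def2-TZVP: it held in eight of ten or more of these steps. For this step the sum is 11.5 kcal/mol and the barrier at ωB97M-V/def2-TZVP 13.6 kcal/mol: 2.1 kcal/mol apart, within the allowance; the allowance is the longer of the span's two sides, so a step beyond the span's nearer end can still lie within the allowance; taken as it is, the barrier at B3LYP-D3(BJ)/def2-SVP misses that at ωB97M-V/def2-TZVP by 0.9 kcal/mol; this step is itself among the 130 steps counted.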